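Bonds to make and break in `CC(C)(C)O[C:7]([S:5][CH2:4][CH:1]=[CH2:9])=[CH2:3]>>CC(C)(C)O[C:7](=[S:5])[CH2:3][CH2:9][CH:1]=[CH2:4]`: C3-C9 forms and S5-C4 breaks. That is one new carbon-carbon bond and one carbon-sulfur bond lost.

Now read the chain. C7 carries three things: the oxygen of the tert-butoxy group, S5, and the methylene carbon C3 through a double bond. S5 carries the methylene carbon C4, and C4 is joined to C1, which holds the terminal methylene C9 through a double bond. Walking from one end to the other, the atoms come as C3, C7, S5, C4, C1, C9: a double bond at each end and the bond to be broken in the middle. The two methylene ends, C3 and C9, are the atoms that meet.

The rest comes from counting bonds at each atom. C3 takes on C9 as a new partner, so C3-C7 drops to a single bond. C7 needs its four bonds and S5 has parted from C4, so C7-S5 rises to a double bond. At the other end, C9 has its new partner, so C1-C9 drops to a single bond. C4 has parted from sulfur, so C4-C1 rises to a double bond.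

In the product, C7 bears the tert-butoxy oxygen, S5 through a double bond, and C3. From C3 the chain runs through C9 to C1 and ends in the methylene C4. Note the swap in the three-carbon unit: it hangs from sulfur by C4 in the reactant and from C3 by C9 in the product. No hydrogen moves: C3, C4 and C9 are methylene carbons in both structures, and C1 keeps its single hydrogen. The tert-butoxy group stays on C7 with none of its bonds changing. Both structures are open chains with no formal charges. At the saddle point the reacting atoms form a ring of six atoms, a chair, and these are the six atoms of the chain.

Each number in a solvent rests on single points at the gas-phase geometries, in electronic energy at B3LYP-D3(BJ)/def2-SVP, and is set against the gas phase; the barrier is counted from the minimum at the reactant end of the path; up to 0.5 kcal/mol counts as about the same. The calculation finds a barrier of 16.4 kcal/mol in the gas phase. The conductor-like model raises the barrier by 0.3 kcal/mol in acetonitrile and raises it by 0.2 kcal/mol in toluene: both count as about the same as in the gas phase. SMD raises the barrier by 0.1 kcal/mol in acetonitrile and lowers it by 0.3 kcal/mol in toluene: both count as about the same as in the gas phase. For each solvent the two continuum models, the conductor-like one and SMD, give barriers within 0.5 kcal/mol of each other. The charges are IAO charges. The labelled atoms as drawn are the chain atoms C3, C7, S5, C4, C1 and C9, where C3-C9 forms, S5-C4 breaks, C7-S5 rises to a double bond, C4-C1 rises to a double bond, C3-C7 drops to a single bond and C1-C9 drops to a single bond. At the transition state the labelled atoms bear 0.15 e less charge, signs aside, than at the reactant end of the path. Take 100 steps computed alike whose labelled atoms bear over 0.10 e less charge, signs aside, at the transition state: acetonitrile in the conductor-like model lowers the barrier in 31 of them, leaves it about the same in 35 and raises it in 34; this step is among the 35 with about the same barrier; in SMD acetonitrile leaves this step's barrier about the same.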